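The case under discussion is drawn as `[BH3-:3][NH3+:5].C[C:9](CF)=[O:8]>>[BH2:3][NH2:5].C[C@H:9](CF)[OH:8]`. What can be read off the structures comes at the start. On the left, `[BH3-:3][NH3+:5]` is ammonia borane: B3 and N5 are joined directly, B3 carries the formal negative charge and N5 the formal positive one. Apart from each other, these two atoms bear only hydrogens, three apiece, among them H3 on B3 and H5 on N5. The partner `C[C:9](CF)=[O:8]` is fluoroacetone. Its carbonyl carbon C9 is double-bonded to O8 and flanked by a methyl group and a fluoromethyl group. The fluorine therefore stands on a carbon next to C9 and is bonded to none of the reacting atoms. O8 bears nothing beyond C9.

As drawn, from left to right, this step is a transfer of two hydrogens from an amine borane to a carbonyl group.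

Four bonds to hydrogen are at stake in this step, two that break and two that form. On the nitrogen side, H5-N5 breaks and H5-O8 forms. On the boron side, B3-H3 breaks and H3-C9 forms. The two hydrogens thus start on neighbouring atoms and end on neighbouring atoms: the one from nitrogen ends on oxygen, and the one from boron ends on carbon. C9-O8 drops to a single bond, and O8 becomes the oxygen of a hydroxyl group. The carbon C9 then carries the former H3, O8, the methyl group and the fluoromethyl group, four different substituents, and the product `C[C@H:9](CF)[OH:8]` is drawn with one configuration at that centre. The methyl and fluoromethyl groups stay attached to C9 on both sides of the arrow, and the carbon-fluorine bond is drawn unchanged. The other product, `[BH2:3][NH2:5]`, is aminoborane, in which B3 and N5 each bear two hydrogens and neither carries a formal charge. B3-N5 is drawn as a single bond on both sides of the arrow. All of this is a reading of the drawn end points, and it describes connectivity alone.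

A bond's progress is the share made of its change in Wiberg bond order from end to end of the path; the energies, electronic, in the gas phase, at B3LYP-D3(BJ)/def2-SVP, count from the complex of the two partners. This step's barrier is 12.9 kcal/mol and its reaction energy -11.7 kcal/mol. The saddle point in numbers: H5-O8 1.35 Å (bond order 0.30), H3-C9 1.41 Å (bond order 0.39), H5-N5 1.15 Å (bond order 0.59) and B3-H3 1.35 Å (bond order 0.54). At the saddle point the four forming and breaking bonds have come 36% of their way on the mean; its class, 97 steps computed alike, has a median of 38%, with eight of ten from 35% to 41%: this step lies at the lower edge of that span. Up to a reaction energy of -15.3 kcal/mol, their median, these steps make up the more downhill half, with saddle points at a median of 38%; the other half at 39%: in this class the two halves do not part clearly; this step is of the less downhill half. Its class beside two others computed alike, in the order of their median reaction energies; each gives that median and the median of how far the bonds have come at the saddle points: a retro-Diels-Alder loss of dinitrogen from the bicyclic adduct of an azine and an alkene, 196 steps: -35.2 kcal/mol, 39%; this step's class, 97 steps: -15.3 kcal/mol, 38%; a [2+2] cycloreversion of a beta-lactam to an alkene and an isocyanate, 34 steps: +13.8 kcal/mol, 66%.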